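I start with what is drawn: `[CH:9]#[N+:1][CH2-:6].CN(C)C(=O)[CH:3]=[C:5](C)C>>CN(C)C(=O)[C@H:3]1[CH:9]=[N:1][CH2:6][C:5]1(C)C`. I take the left side atom by atom. C9 carries one hydrogen and is otherwise bound to N1 alone. C9 and N1 share a triple bond. N1 has a formal plus charge. C6 hangs on N1, carries two hydrogens and has a formal minus charge. That is a methylene end. So C9, N1 and C6 form a chain of three atoms, and both of its ends are carbons that bear hydrogen.

Now the alkene. C3 carries one hydrogen and the dimethylamide group, joined through its carbonyl carbon. C5 carries two methyl groups and no hydrogen. C3 and C5 share a double bond.

Next I match the ends. On the right side C9 is bonded to C3, and C6 is bonded to C5. Two bonds form: C9-C3 and C6-C5. C3-C5 drops to a single bond. C9 and N1 are drawn with a double bond on the right. The drawn product holds a five-membered ring with one nitrogen in it. Going round that ring I meet C3, C9, N1, C6 and C5. C3 keeps its hydrogen and its dimethylamide group, and it is drawn as a stereocentre. C5 keeps both methyl groups. That fixes the connectivity, and I move on.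

As drawn, from left to right, this step is a 1,3-dipolar cycloaddition of a nitrile ylide to an alkene.

Now I want distances and bond orders at the two new bonds, and energies along the path. The bond orders are of Wiberg's kind, in the IAO basis. Here the level is B3LYP-D3(BJ)/def2-SVP in the gas phase, energies are told in electronic energy and a barrier is measured from the complex of the two partners, save where something else is named.

I look at C9-C3 and C6-C5. At 1% of the stretch of the path in which the bonds change, the electronic energy at B3LYP-D3(BJ)/def2-SVP in the gas phase is 7.7 kcal/mol above the complex of the two partners, with C9-C3 at 2.77 Å (bond order 0.05), C6-C5 at 2.71 Å (0.06).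

How high is the top of the path? The calculation puts the climb at a 13.5 kcal/mol barrier at B3LYP-D3(BJ)/def2-SVP in the gas phase, in electronic energy, above the complex of the two partners. Beside it stands a 14.8 kcal/mol barrier at ωB97M-V/def2-TZVP//B3LYP-D3(BJ)/def2-SVP in the gas phase, in electronic energy, above the complex of the two partners.

Where does the transition state lie on the way? 32% of the stretch of the path in which the bonds change lies before the transition state.

And how far have the bond changes come there? Judged by how far the bond changes have come at the transition state, 26% on average (under 40% early, over 60% late), the transition state is early; the per cent of the stretch says where it lies on the way, which is another measure.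

I note the shape of the path as well. Along the path the bonds change in one stage.

Then I return to the same two atom pairs, C9-C3 and C6-C5. At 50% of the stretch of the path in which the bonds change, the electronic energy at B3LYP-D3(BJ)/def2-SVP in the gas phase is 8.0 kcal/mol above the complex of the two partners, with C9-C3 at 2.32 Å (bond order 0.42), C6-C5 at 2.08 Å (0.57).

The point at 50% of that stretch is not the path's end: its energy stands 65.3 kcal/mol above the minimum at the product end of the path. The calculation gives a reaction energy of -57.3 kcal/mol at B3LYP-D3(BJ)/def2-SVP in the gas phase, in electronic energy, between the minima at the two ends of the path. With the geometries unchanged, a better level, ωB97M-V/def2-TZVP, gives this step a reaction energy of -66.2 kcal/mol.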